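The drawing `CC[O:4][C:7]COC(F)(F)F.C1CC1[SiH3:2]>>CC[O:4][C@@H:7](COC(F)(F)F)[SiH2:2]C1CC1` puts an ethoxy group on the reacting carbon C7 of the left-hand molecule, attached through O4, beside a methylene group that bears a trifluoromethoxy group. As drawn, from left to right, this step is an insertion of a singlet carbene into the Si-H bond of a hydrosilane. The carbene partner is `CC[O:4][C:7]COC(F)(F)F`: O4 and the methylene carbon are the only atoms bonded to C7 there, and the molecule carries no formal charge. The hydrosilane is `[SiH3:2]C1CC1`, whose silicon atom Si2 carries a cyclopropyl group and three hydrogens, among them the named H2. The ring of the cyclopropyl group has three carbon atoms. On the right stands a single molecule, `CC[O:4][C@@H:7](COC(F)(F)F)[SiH2:2]C1CC1`, which holds every atom of both left-hand molecules. Two bonds are new there, C7-Si2 and C7-H2, and one bond is gone, Si2-H2. Both new bonds end at C7, and H2 is bonded to Si2 on the left and to C7 on the right. On the product side, C7 has four different substituents: the ethoxy group, the methylene group with its trifluoromethoxy group, the silyl group at Si2, and the former H2. C7 is therefore a stereocentre, and the drawing gives it one defined configuration. Si2 carries two hydrogens on the right, with C7 in the position that H2 held. Each reaction energy is the difference between the separate, relaxed molecules of the two sides: what the product side has, less what the reactant side has; in this class two molecules become one; the geometries, the harmonic frequencies and the energies all come from one level, B3LYP-D3(BJ)/def2-SVP in the gas phase; each species counts as an ideal gas at 1 atm, 298.15 K; what is called the entropy term is minus the temperature times the change of entropy: plus where entropy is lost, minus where it is gained. This step's reaction energy: -75.6 kcal/mol in electronic energy, -59.8 kcal/mol in free energy; the correction is +15.8 kcal/mol. +11.1 kcal/mol is the entropy term by itself: two freely moving molecules have become one, which trades translation and rotation for vibration; what is left of the correction, +4.7 kcal/mol, is zero-point energy and thermal enthalpy. Whatever the class, over 30,148 computed steps in which two molecules become one, the largest with 28 non-hydrogen atoms, the middle one of the corrections is +18.1 kcal/mol; four in five stay between +16.0 kcal/mol and +19.8 kcal/mol; for a similar step of a class not counted here the rule by the count of molecules says: add 18.1 kcal/mol to its electronic reaction energy; margin 2.1 kcal/mol. That count is mostly of cycloadditions, though, and a whole class of any kind can lie outside its margin, often at about 15 kcal/mol. Counting this class alone, 41 steps give a median correction of +16.6 kcal/mol, four in five between +15.4 kcal/mol and +18.3 kcal/mol; this step's own correction lies inside that range. On a further step of the class the estimate of the reaction energy in free energy is its electronic reaction energy plus 16.6 kcal/mol, with a margin of 1.7 kcal/mol, the greatest distance from the median inside that range; at least four in five of the counted steps lie within it; what the margin covers is the correction's spread, not the error of a reaction energy. This step by the count of molecules: -57.5 kcal/mol, against -59.8 kcal/mol from the calculation, a gap of 2.3 kcal/mol, outside the count's margin of 2.1 kcal/mol. Worked with the class's median, -75.6 kcal/mol plus 16.6 kcal/mol comes to -59.0 kcal/mol, which lies 0.8 kcal/mol from the computed -59.8 kcal/mol, inside the class's margin of 1.7 kcal/mol; of the two the class's rule lands nearer.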